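How far is the barrier of this step corrected, and what margin do I keep for a further step of its kind?

Start with the drawing, and with what sits at the reacting atoms: `C[Se@:9](=[O:6])[C:5](C)(Cc1cccnc1)[CH3:4]>>C[Se:9][OH:6].C[C:5](Cc1cccnc1)=[CH2:4]`. The step drawn here, read from left to right, is a selenoxide syn elimination. In the reactant `C[Se@:9](=[O:6])[C:5](C)([CH3:4])Cc1cccnc1`, Se9 bears a methyl group, O6 through a double bond, and C5, and it is drawn as a stereocentre. C5 is a quaternary carbon: besides Se9 it bears a methyl group, a second methyl group whose carbon is C4 and whose hydrogens include H4, and a methylene group that links it to a pyridine ring. That pyridine ring has six atoms, and its nitrogen stands two ring bonds from the carbon bearing the methylene. Two bonds break, C5-Se9 and H4-C4, and one forms, H4-O6. The step gives two molecules. In `C[Se:9][OH:6]`, O6-Se9 drops to a single bond: O6 now bears the former H4, and Se9 bears only its methyl group and O6. In `[CH2:4]=[C:5](C)Cc1cccnc1`, C4-C5 rises to a double bond: C4 is now a terminal methylene, and C5 bears the remaining methyl group and the methylene-linked pyridine ring.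

Both barriers start from the reactant at its lowest located minimum; B3LYP-D3(BJ)/def2-SVP, gas phase, is the level of geometries, harmonic frequencies and energies alike; in this class one molecule passes through the saddle point. Vibrations keep half a quantum each even at absolute zero: the zero-point energy; its change on the way to the saddle point goes into the barrier. This step's correction, -3.4 kcal/mol, is the barrier with zero-point energy, 16.2 kcal/mol, less the electronic barrier, 19.6 kcal/mol. Four in five corrections among 158 counted steps of this class fall between -3.9 kcal/mol and -3.1 kcal/mol; the median is -3.6 kcal/mol; the step told here lies inside that range. A margin of 0.5 kcal/mol around the electronic barrier less 3.6 kcal/mol took in at least four in five of these steps: keep it for a further step. Applied here the rule yields 16.0 kcal/mol, the calculation 16.2 kcal/mol; that leaves 0.2 kcal/mol, which is inside the margin. With the geometries unchanged, a better level, ωB97M-V/def2-TZVP, gives this step an electronic barrier of 27.8 kcal/mol.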